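The ethyl member: `CC[C:8]1=[CH:5][CH2:7][C:3](=O)[O:6][C@@H:4]1c1ccccc1>>CC/[C:8]([CH:5]=[CH2:7])=[CH:4]/c1ccccc1.O=[C:3]=[O:6]`.

The chloro member: `O=[C:3]1[CH2:7][CH:5]=[C:8](Cl)[C@H:4](c2ccccc2)[O:6]1>>O=[C:3]=[O:6].Cl/[C:8]([CH:5]=[CH2:7])=[CH:4]/c1ccccc1`.

Taken from left to right as drawn, the one reaction is a retro-hetero-Diels-Alder loss of carbon dioxide from a 3,6-dihydro-2-pyranone to a diene and so is the other.

One group separates the two structures: the ethyl member carries an ethyl group on C8, and the chloro member carries a chlorine atom on that same carbon. On the left-hand side of each reaction stands a single molecule, a six-membered ring of C3, C7, C5, C8, C4 and O6, with a carbonyl at C3, a ring double bond between C5 and C8, and a phenyl group on C4. On the right-hand side stand two molecules: carbon dioxide, made of C3, O6 and the carbonyl oxygen, and an open-chain diene with the carbon chain C7, C5, C8, C4. In both members C7-C3 breaks and C4-O6 breaks, which opens the ring at two places. The right-hand side has three double bonds that the left-hand side lacks: C7-C5 rises to a double bond, C8-C4 rises to a double bond, and O6-C3 rises to a double bond. C5-C8 drops to a single bond. The changed group sits directly on an atom whose bonds change, on both sides. On the left, C8 carries it at one end of the ring double bond, next to C4, an atom of a breaking bond. On the right, C8 carries it in the middle of the diene, bound by a single bond to C5 and by a double bond to C4.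

Reactants and products keep the structures optimised at B3LYP-D3(BJ)/def2-SVP, at whichever level their energy is computed; gas phase and electronic energy are common to the four reaction energies; lower means more negative or less positive, and a lower member is named only where the two differ by more than 1.0 kcal/mol; right-hand side less left-hand side, taken between the separate, relaxed molecules of the two sides: that is either member's reaction energy.

The ethyl member has a reaction energy of -3.7 kcal/mol at B3LYP/def2-SVP, the chloro member one of -6.3 kcal/mol; the chloro member's reaction energy is the lower of the two, by 2.6 kcal/mol.

At B3LYP-D3(BJ)/def2-SVP, 2.0 kcal/mol is computed as the reaction energy of the ethyl member, -0.1 kcal/mol as that of the chloro member: a difference of 2.1 kcal/mol, and the chloro member lies lower.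

Subtracting the ethyl member's reaction energy from the chloro member's gives the energy of a formal exchange: the chloro member's reaction forwards, the ethyl member's backwards.

Putting B3LYP-D3(BJ)/def2-SVP in place of B3LYP/def2-SVP shifts the ethyl member's reaction energy by +5.7 kcal/mol and the chloro member's by +6.2 kcal/mol; that takes the difference from -2.6 kcal/mol to -2.1 kcal/mol: a change of 0.5 kcal/mol.

From 306 reactions of this class 387 pairs were formed and counted: the median shift of a reaction energy is 4.5 kcal/mol in size, the median change of a difference 0.4 kcal/mol; eight in ten differences change by 0.9 kcal/mol or less; a lower member can be named at B3LYP/def2-SVP in 276 pairs: at B3LYP-D3(BJ)/def2-SVP the same member is lower in 258, the other in none, and the call is too close in 18; this pair was itself counted.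

For one more pair from the class, the difference at B3LYP-D3(BJ)/def2-SVP can be put equal to the one at B3LYP/def2-SVP, a rule that is off by 0.9 kcal/mol or less eight times out of ten; in 258 of the 276 ranked pairs the lower member stays the same; the 0.4 kcal/mol of a difference compares with 4.5 kcal/mol for a reaction energy on its own: at least double; whether either level is right in itself, these counts do not say.

The rule, applied to this pair, misses by 0.5 kcal/mol, within the 0.9 kcal/mol allowed; at B3LYP/def2-SVP as at B3LYP-D3(BJ)/def2-SVP, the lower reaction energy belongs to the chloro member.

How often such an estimate holds was counted on some computed cases of the class; for further cases it may hold less often.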